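One look at `COc1cccc(/[CH:9]=[N+:1](/C)[O-:2])c1.FC[C:7]#[CH:3]>>COc1cccc([C@H:9]2[N:1](C)[O:2][C:7](CF)=[CH:3]2)c1`, and the forecaster thought of a ring that should close between the two molecules. The step drawn here, read from left to right, is a 1,3-dipolar cycloaddition of a nitrone to an alkyne. Partner A is `COc1cccc(/[CH:9]=[N+:1](/C)[O-:2])c1`, which bears N1, O2 and C9, and partner B is `[CH:3]#[C:7]CF`, which bears C3 and C7.

It pays to walk through the drawing atom by atom. In partner A, N1 carries a methyl group and a formal positive charge, and O2 carries the formal negative charge. C9 is double-bonded to N1 and holds one hydrogen and the methoxyphenyl ring, with the methoxy group in the meta position. In partner B, the terminal carbon C3 holds one hydrogen, and C7, at the other end of the triple bond, holds the fluoromethyl group. Two bonds form: C9-C3 and O2-C7. C9-N1 drops to a single bond, and C3-C7 ends as a double bond. The product has a five-membered ring with nitrogen and oxygen side by side, and its fluoromethyl group ends up on the ring carbon joined to oxygen. The methoxy group and the fluorine keep their bonds as drawn.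

The forecaster reasoned that alkynes are poorer partners than alkenes because a linear geometry must bend. The barrier should stand noticeably above that of a typical activated alkene. On the lengths, the forecaster mistook C9 for the more nucleophilic end, which in a nitrone is the oxygen, and reasoned that the terminal C3 is the more accessible carbon. It expected C9-C3 to be the shorter of the two forming bonds at the transition state. The forecaster argued that the fluoromethyl group on C7 would push O2-C7 somewhat longer. The methoxyphenyl ring on C9 should have little electronic effect, and it should still make C9-C3 somewhat longer than in an unsubstituted nitrone. The forecaster judged the reaction strongly exothermic because two new bonds form at the cost of one bond of the alkyne. It concluded that the transition state should be early, with both lengths still distant from their final values.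

Now to the calculation, and a synthetic chemist will want the distances before the energies. The path has a single stage. On the carbon-carbon side, the optimised structure has C9-C3 measuring 2.14 Å at the transition state. The forecast of 2.20 Å for C9-C3 turned out 0.06 Å too long, which counts as a hit. The oxygen end shows O2-C7 measuring 2.10 Å. The forecast of 2.35 Å for O2-C7 turned out 0.25 Å too long. In the finished ring the calculation has C9-C3 measuring 1.52 Å at the product end of the path and O2-C7 measuring 1.36 Å.

Distances are one yardstick, and bond orders are another. The charges are IAO charges and the bond orders are of Wiberg's kind, in the IAO basis, at B3LYP-D3(BJ)/def2-SVP. With that settled, how far have the new bonds come? The saddle point has C9-C3 with a bond order of 0.37 at the transition state and O2-C7 with a bond order of 0.31. The bonds already present in the partners stand at C9-N1 with a bond order of 1.31, C3-C7 with a bond order of 2.45 and N1-O2 with a bond order of 1.20. C9-C3 stands at 37% of its change in bond order, and O2-C7 stands at 29% of its change in bond order. The pair comes with a synchronicity of 0.89 at the transition state. The two forming bonds have made 33% of their change in bond order on average at the transition state. The blind forecast that the transition state would be early holds: the saddle point is early.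

The atoms of partner A can be followed too. The calculation sets C9 with a charge of -0.08 e at the reactant end of the path beside C9 with a charge of -0.02 e at the transition state. For the oxygen, O2 with a charge of -0.53 e at the reactant end of the path stands beside O2 with a charge of -0.44 e at the transition state. Turning to the frontier orbitals of the separate molecules, the gap from the HOMO of partner A to the LUMO of partner B at B3LYP-D3(BJ)/def2-SVP, 5.7 eV, is smaller than the gap from the HOMO of partner B to the LUMO of partner A at B3LYP-D3(BJ)/def2-SVP, 6.3 eV.

That leaves the energies. Energies are given in electronic energy with zero-point energy at ωB97X-D/def2-TZVP//B3LYP-D3(BJ)/def2-SVP in the gas phase and a barrier is counted from the separated molecules, unless something else is named. The electronic distortion energy of partner A at B3LYP-D3(BJ)/def2-SVP in the gas phase, 16.8 kcal/mol, is larger than that of partner B, 10.3 kcal/mol. Set against that stands an electronic interaction energy of -18.7 kcal/mol between the two distorted partners at the transition state at B3LYP-D3(BJ)/def2-SVP in the gas phase. The 16.8 kcal/mol of electronic energy to distort partner A, the 10.3 kcal/mol of electronic energy to distort partner B and the electronic interaction energy of -18.7 kcal/mol between them add up to the barrier of 8.4 kcal/mol in electronic energy above the separated molecules at B3LYP-D3(BJ)/def2-SVP in the gas phase. For the whole step the calculation gives a reaction energy of -41.9 kcal/mol at ωB97X-D/def2-TZVP//B3LYP-D3(BJ)/def2-SVP in the gas phase, in electronic energy with zero-point energy, between the separate, relaxed molecules of the two sides. Last comes a 16.1 kcal/mol barrier at ωB97X-D/def2-TZVP//B3LYP-D3(BJ)/def2-SVP in the gas phase, in electronic energy with zero-point energy, above the separated molecules. The blind forecast of 15.5 kcal/mol for the barrier in electronic energy with zero-point energy above the separated molecules at ωB97X-D/def2-TZVP//B3LYP-D3(BJ)/def2-SVP in the gas phase turned out 0.6 kcal/mol too low, which counts as a hit.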